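`c1ccc(/[CH:5]=[CH:4]/[CH2:6][O:8][C:1]#[N:3])cc1>>c1ccc([C@H:5]([N:3]=[C:1]=[O:8])[CH:4]=[CH2:6])cc1`

`C/[CH:5]=[CH:4]/[CH2:6][O:8][C:1]#[N:3]>>C[C@@H:5]([CH:4]=[CH2:6])[N:3]=[C:1]=[O:8]`

The pair shown is made of two reactions of a single class: from left to right as drawn, a [3,3]-sigmatropic rearrangement of an allylic cyanate or thiocyanate to an isocyanate or isothiocyanate each time.

The single change between the two structures is one group: a phenyl group in the phenyl member, a methyl group in the methyl member. The left-hand side of each reaction is an allylic cyanate, with a cyano group whose carbon C1 is triply bonded to N3 and singly bonded to O8; O8 is joined to the methylene carbon C6, and C6 to C4, which carries a double bond to C5. The right-hand side is an allylic isocyanate, in which N3, C1 and O8 form a chain with two double bonds. In both members N3-C5 is a new bond that the left-hand side lacks, and O8-C6 is gone. C1-O8 rises to a double bond, N3-C1 is a double bond in place of a triple bond, C6-C4 rises to a double bond, and C4-C5 drops to a single bond. The changed group sits directly on C5 on each side: on the left-hand side C5 is an alkene carbon of the C4-C5 double bond, and on the right-hand side C5 is the saturated carbon bearing N3, C4 and one hydrogen.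

Neither the kind of energy nor the medium changes: each number is an electronic reaction energy in the gas phase; reaction energies are ranked with their signs, the more negative being the lower, and not ranked at 1.0 kcal/mol or less apart; the same structures, those optimised at B3LYP-D3(BJ)/def2-SVP, are used at both levels; one definition serves both members: right-hand side less left-hand side, taken between the reactant and the product, each at its lowest located minimum.

The reaction energies at B3LYP-D3(BJ)/def2-SVP are -25.9 kcal/mol (the phenyl member) and -29.0 kcal/mol (the methyl member): a difference of 3.1 kcal/mol, and the methyl member lies lower.

The phenyl member has a reaction energy of -23.8 kcal/mol at B3LYP-D3(BJ)/def2-TZVP, the methyl member one of -26.9 kcal/mol; the difference comes to 3.1 kcal/mol, and the lower value belongs to the methyl member.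

The methyl member's reaction energy less the phenyl member's equals the energy of an exchange on paper, in which the methyl member's reaction runs forwards and the phenyl member's backwards.

The step from B3LYP-D3(BJ)/def2-SVP to B3LYP-D3(BJ)/def2-TZVP changes the reaction energy of the phenyl member by +2.1 kcal/mol and that of the methyl member by +2.1 kcal/mol; the difference is -3.1 kcal/mol both times: unchanged to the tenth.

For 206 pairs from 148 reactions of the class, a reaction energy shifts by 2.3 kcal/mol in the median, a difference by 0.4 kcal/mol (sizes only); eight in ten differences change by 0.8 kcal/mol at most; 152 pairs can be ranked at B3LYP-D3(BJ)/def2-SVP, and at B3LYP-D3(BJ)/def2-TZVP the ranking is unchanged in 145, reversed in none and lost, as too close, in 7; this pair was itself counted.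

For a pair of the class that was not counted, the difference at B3LYP-D3(BJ)/def2-TZVP can be put equal to the one at B3LYP-D3(BJ)/def2-SVP, a rule that is off by 0.8 kcal/mol or less eight times out of ten; the ranking is kept in 145 of 152 ranked pairs; single reaction energies are shifted at least twice as much, 2.3 kcal/mol against 0.4 kcal/mol in the median; the counts compare one setting with the other and give no verdict on either level.

In this pair the difference is the same to the tenth at both settings, within the rule's 0.8 kcal/mol; and the methyl member keeps the lower reaction energy from B3LYP-D3(BJ)/def2-SVP to B3LYP-D3(BJ)/def2-TZVP.

How often such an estimate holds was counted on some computed cases of the class; for further cases it may hold less often.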